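`C[C:5](C#N)=[N+:4]=[N-:8].CCN(C)[C:9]#[N:1]`

Take a ring of five atoms, class: C5, N4, N8, N1 and C9. That ring is where the bonds change, and your eye stays on it today. Here is the reaction as drawn: `C[C:5](C#N)=[N+:4]=[N-:8].CCN(C)[C:9]#[N:1]>>CCN(C)[C:9]1=[N:1][N:8]=[N:4][C@:5]1(C)C#N`. As drawn, from left to right, this step is a 1,3-dipolar cycloaddition of a diazo compound to a cyano group.

What do you see on the left? One partner, `C[C:5](C#N)=[N+:4]=[N-:8]`, has C5 carrying a methyl group and a cyano group, and from C5 the chain runs on to N4 and ends at N8. N4 carries the formal plus charge and N8 the formal minus charge. The other partner, `CCN(C)[C:9]#[N:1]`, has C9 triple-bonded to N1, and C9 is also bonded to a nitrogen that bears a methyl group and an ethyl group.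

And on the right? The structure `CCN(C)[C:9]1=[N:1][N:8]=[N:4][C@:5]1(C)C#N` holds a ring of five atoms. C5 is now bonded to C9, and N8 to N1.

What has to happen to get there? Two bonds form: C5-C9 and N8-N1. C5-N4 drops to a single bond, and C9-N1, drawn triple on the left, stands double on the right. C5 keeps its methyl group and its cyano group, and C9 keeps its nitrogen substituent. What is open now is the path itself.

Two conventions come in here. Unless something else is named, an energy here is an electronic energy at B3LYP-D3(BJ)/def2-SVP in the gas phase and a barrier is counted from the complex of the two partners. Also, by bond order is meant the Wiberg bond order in the IAO basis.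

Look at C5-C9 and N8-N1: the point at 26% of the stretch of the path in which the bonds change has an electronic energy at B3LYP-D3(BJ)/def2-SVP in the gas phase of 27.3 kcal/mol above the complex of the two partners, with 2.29 Å for C5-C9 (bond order 0.20), 2.26 Å for N8-N1 (0.18).

Where, for the ring of C5, N4, N8, N1 and C9, does the transition state lie? The transition state comes at 39% of the stretch of the path in which the bonds change.

How high is the barrier to closing C5-C9 and N8-N1? The calculation finds a barrier that comes to 29.3 kcal/mol in electronic energy above the complex of the two partners at B3LYP-D3(BJ)/def2-SVP in the gas phase. Beside it stands a barrier that comes to 30.2 kcal/mol in electronic energy above the complex of the two partners at ωB97M-V/def2-TZVP//B3LYP-D3(BJ)/def2-SVP in the gas phase.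

How far have C5-C9 and N8-N1 come at the transition state? At the transition state the two forming bonds stand, on average, at 34% of their change in bond order; under 40% counts as early and over 60% as late, so it is early; the per cent of the stretch measures something else, the place on the way. Along the path the bonds change in one stage.

Look at C5-C9 and N8-N1 once more: the point at 48% of the stretch of the path in which the bonds change has an electronic energy at B3LYP-D3(BJ)/def2-SVP in the gas phase of 28.1 kcal/mol above the complex of the two partners, with 2.01 Å for C5-C9 (bond order 0.50), 2.05 Å for N8-N1 (0.45).

At 48% of that stretch the path is not yet at its end: the energy there lies 37.9 kcal/mol above the minimum at the product end of the path. The computed balance of the step is a reaction energy that comes to -9.8 kcal/mol in electronic energy between the minima at the two ends of the path at B3LYP-D3(BJ)/def2-SVP in the gas phase.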